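A: One starting structure, two paths. Take `c1ccc(C/[CH:2]=[CH:5]\[CH2:9][O:8][CH:3]=[CH2:1])cc1`. O8 carries a vinyl group through C3, with C1 as its terminal carbon. On its other side O8 is bound to the methylene carbon C9, and C9 is joined to C5, which is doubly bonded to C2. C2 bears the benzyl group.

B: Which bonds change on each path?

A: The same ones on both. C1-C2 forms and O8-C9 breaks. C3-O8 rises to a double bond, C9-C5 rises to a double bond, C1-C3 drops to a single bond, and C5-C2 drops to a single bond.

B: Then what separates the paths, if every bond is shared?

A: The shape of the transition state. The reacting atoms C1, C2, C5, C9, O8 and C3 form a ring of six atoms at the transition state. On one path that ring is a boat, on the other a chair. The boat path ends at `[CH2:9]=[CH:5][C@@H:2]([CH2:1][CH:3]=[O:8])Cc1ccccc1`, the chair path at `[CH2:9]=[CH:5][C@H:2]([CH2:1][CH:3]=[O:8])Cc1ccccc1`. The two drawings differ at C2 alone, in its configuration. They are mirror images, and the hand drawn is arbitrary, since each path gives both enantiomers.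

B: Here are the open questions, then. How high is the barrier on each path? Where does each transition state stand between reactant and product? Does one bond change run ahead of the other, and does that differ from boat to chair?

A: Begin with the energy of the whole step. What follows is electronic energy at ωB97M-V/def2-TZVP on geometries from B3LYP-D3(BJ)/def2-SVP in the gas phase wherever nothing else is named, with each barrier counted from the reactant at its lowest located minimum.

B: And how do the two sides of each path compare?

A: The reaction energy in electronic energy between the separate, relaxed molecules of the two sides at ωB97M-V/def2-TZVP//B3LYP-D3(BJ)/def2-SVP in the gas phase on the boat path, -17.3 kcal/mol, and that on the chair path, -17.3 kcal/mol, are about the same.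

B: Now the transition states, before any barrier. Where do they stand, and how far have the bonds come?

A: By bond order is meant the Wiberg bond order in the IAO basis, by charge the IAO charge, at B3LYP-D3(BJ)/def2-SVP. As computed, the transition state is central in both paths. Set side by side, the two paths are about the same in the mean share of their change in bond order that the two forming and breaking bonds have made, the charge on O8, the charge on C9 and the charge on C2, all at the transition state.

B: Then the barriers. How high is each, boat and chair?

A: In the calculation, going from the boat path to the chair path lowers the barrier in electronic energy above the reactant at its lowest located minimum at ωB97M-V/def2-TZVP//B3LYP-D3(BJ)/def2-SVP in the gas phase by 5.7 kcal/mol, from 39.0 kcal/mol to 33.3 kcal/mol.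

B: And where does that leave the two paths?

A: With those two values, the chair path is favoured over the boat path, of the paths computed.

B: What differs at the two saddle points, then? Take the two bonds that define the step. Which has come further on the boat path, C1-C2 or O8-C9?

A: At the boat transition state, C1-C2 is less advanced than O8-C9.

B: And that pair on the chair path?

A: For the chair structure, at the chair transition state, C1-C2 is less advanced than O8-C9.

B: How even is the progress of the bond changes in each structure?

A: Here the two paths differ, and the synchronicity at the boat transition state, 0.62, is smaller than that at the chair transition state, 0.71.

B: One atom stayed out of that earlier comparison of charges: C1, the carbon that takes the new bond. What does it carry?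

A: The optimised structures have a charge of -0.35 e on C1 at the boat transition state and a charge of -0.33 e on C1 at the chair transition state.

B: One more question, on the energy method used for the geometries themselves. What do the two barriers come to there?

A: The barrier in electronic energy above the reactant at its lowest located minimum at B3LYP-D3(BJ)/def2-SVP in the gas phase on the boat path, 33.4 kcal/mol, is higher than that on the chair path, 29.0 kcal/mol.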